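At the reactant end of the path, before any bond has started to change, two separate molecules are present, para-nitrophenyl azide and acrylamide, and the step as drawn is `O=[N+]([O-])c1ccc([N:6]=[N+:9]=[N-:7])cc1.NC(=O)[CH:4]=[CH2:1]>>NC(=O)[C@@H:4]1[N:6](c2ccc([N+](=O)[O-])cc2)[N:9]=[N:7][CH2:1]1`. The step drawn here, read from left to right, is a 1,3-dipolar cycloaddition of an azide to an alkene.

The azide is a chain of three nitrogen atoms. N6 is the atom bonded to the aromatic ring, N9 stands in the middle of the chain and carries a formal positive charge, and N7 is the terminal atom and carries a formal negative charge. The aromatic ring has six carbon atoms, and a nitro group sits on the ring carbon para to the one that bears N6. In the alkene, C4 and C1 are joined by the double bond. C4 bears one hydrogen and the primary amide group, whose carbonyl carbon is bonded directly to C4. C1 is a methylene end with two hydrogens and no other group.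

Two bonds form, and each joins the azide to the alkene. N6-C4 is the new bond between the nitrogen that bears the aromatic ring and the carbon that bears the amide group. N7-C1 is the new bond between the terminal nitrogen and the methylene end. C4-C1 drops to a single bond, and N6-N9 drops to a single bond. The product is drawn with a double bond between N9 and N7, and the formal charges of the azide chain are gone from it.

The product is a triazoline whose ring holds five atoms: C4, N6, N9, N7 and C1. In that ring N6 is bonded to C4, to N9 and to the aromatic ring. C4 carries the amide group and one hydrogen, and it is drawn with a defined configuration. C1 remains a methylene group, now bonded to N7 and C4. N9 and N7 carry no substituent at either end of the path. At the saddle point the five reacting atoms form a ring, and the amide's carbonyl group there is s-trans to the reacting C4-C1 double bond.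

How far a bond has come means the share that it has made of its change in Wiberg bond order between the path's two ends; energies are electronic, at B3LYP-D3(BJ)/def2-SVP, in the gas phase, counted from the complex of the two partners. The barrier comes to 15.8 kcal/mol, the reaction energy to -24.4 kcal/mol. At the saddle point N6-C4 measures 2.17 Å (bond order 0.30) and N7-C1 measures 2.08 Å (bond order 0.40). On the mean the two forming bonds have come 36% of their way at the saddle point; the 434 steps of its class computed alike show a median of 35%, eight of ten between 26% and 39%: this step lies inside that span. Cut in two at their median reaction energy, -21.0 kcal/mol, these steps part so: the more downhill half has its saddle points at a median of 34%, the other half at 37%: in this class the bonds have come less far at the saddle points of the more downhill steps; this step is of the more downhill half. Beside two other classes computed alike, from the most downhill on, each with its median reaction energy and the median of how far the bonds have come at its saddle points: a 1,3-dipolar cycloaddition of a nitrone to an alkyne, 223 steps: -43.3 kcal/mol, 31%; this step's class, 434 steps: -21.0 kcal/mol, 35%; an azide-tetrazole ring closure, 382 steps: +0.9 kcal/mol, 36%. Within 9 points of the median of this step's class: there lie eight of ten or more of its steps, and so much a next step of the class has to allow for; less far the more downhill that next step is. At the more reliable ωB97M-V/def2-TZVP the median reaction energy for the azide-tetrazole ring closure would be about -5 kcal/mol in place of +0.9 kcal/mol, so over half of the steps counted for it are downhill, not uphill.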